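`CC(C)Cc1cccc[c:9]1[N+:1]#[C-:4]`

C9 is a carbon of a benzene ring, and the group it carries is an isocyano group. N1 is the atom bonded to C9, and a triple bond joins N1 to the terminal carbon C4. As drawn, N1 bears a formal plus charge and C4 a formal minus charge. The ring carbon next to C9 carries an isobutyl group, attached through its methylene. The other four ring carbons each carry a hydrogen.

What does the reaction do to these groups? The step as drawn is `CC(C)Cc1cccc[c:9]1[N+:1]#[C-:4]>>CC(C)Cc1cccc[c:9]1[C:4]#[N:1]`. Read from left to right, the isobutyl group and the ring carbons other than C9 keep every bond they have.

Which bonds change? On the left C9 holds N1, and on the right it holds C4. C9-C4 forms and C9-N1 breaks, and these are the two bonds that change. The triple bond between N1 and C4 is drawn on both sides.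

What becomes of the two atoms of the group? Both stay in the molecule. C4, a terminal atom on the left, ends up between C9 and N1. N1, which stood between C9 and C4, ends up as the terminal atom. The isocyano group has become a cyano group, and the formal charges of the left side are gone from the right side, where every atom is drawn neutral. The two sides hold the same atoms in a different order: `[C-]#[N+]c1ccccc1CC(C)C` and `CC(C)Cc1ccccc1C#N` are isomers.

How high is the barrier on the path between them? Energies are electronic, at B3LYP-D3(BJ)/def2-SVP; the barrier is counted from the minimum at the reactant end of the path; each number in a solvent rests on single points at the gas-phase geometries and is set against the gas phase; 0.5 kcal/mol or less counts as about the same. The calculation finds a barrier of 42.1 kcal/mol in the gas phase.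

In acetonitrile the conductor-like model raises the barrier by 0.4 kcal/mol and SMD lowers it by 0.1 kcal/mol: both count as about the same as in the gas phase. In toluene the conductor-like model raises the barrier by 0.3 kcal/mol and SMD raises it by 0.1 kcal/mol: both count as about the same as in the gas phase. In the conductor-like model the barrier comes out about the same in acetonitrile and in toluene: 0.1 kcal/mol apart.

By charge is meant the IAO charge. The labelled atoms are the ring carbon C9 and the nitrogen N1 and carbon C4 of the isocyano group as drawn, and at them C9-C4 forms and C9-N1 breaks. The labelled atoms bear about as much charge, whatever its sign, at the transition state as at the reactant end of the path. In every 100 steps computed alike whose labelled atoms bear about as much charge, signs aside, at the transition state, acetonitrile in the conductor-like model lowers the barrier in 51, raises it in 16 and leaves it about the same in 33: this step belongs to the 33 with about the same barrier; in SMD acetonitrile leaves this step's barrier about the same.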